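`c1ccc([C:2]#[N+:5][S-:4])cc1.[CH:9]#[CH:1]`

How do C2-C9, S4-C1, C2-N5 and C9-C1 change in `c1ccc([C:2]#[N+:5][S-:4])cc1.[CH:9]#[CH:1]>>c1ccc(-[c:2]2[n:5][s:4][cH:1][cH:9]2)cc1`?

As drawn, from left to right, this step is a 1,3-dipolar cycloaddition of a nitrile sulfide to an alkyne. C2-C9 and S4-C1 are the two bonds that have to be made, and neither exists in the reactants. No bond in the drawn structures breaks. C2-N5 and C9-C1 each still link the same two atoms on the right, but both are triple bonds as drawn on the left and neither is a triple bond in the product.

Now take the molecules in turn. The first reactant, `[S-:4][N+:5]#[C:2]c1ccccc1`, is built on a chain of three atoms, C2, N5 and S4. C2 carries a phenyl ring, a six-membered ring of carbons that plays no part in the bond changes as drawn. N5 bears a formal positive charge and S4 a formal negative charge, and S4 is bonded to N5 alone. The second reactant, `[CH:9]#[CH:1]`, is acetylene: C9 and C1 carry one hydrogen each and no other group, and only their labels tell them apart. The two ends of the chain are the reacting atoms of the first molecule: C2 bonds to C9, and S4 bonds to C1.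

The product, `c1ccc(-[c:2]2[cH:9][cH:1][s:4][n:5]2)cc1`, has a new five-membered ring of three carbons, one nitrogen and one sulfur, closed through C2-C9 and S4-C1. C2 keeps its phenyl ring, C9 and C1 keep their hydrogens, and the formal charges on N5 and S4 are gone.

The geometries come from B3LYP-D3(BJ)/def2-SVP; the barriers, electronic energies in the gas phase, count from the separated molecules. At B3LYP-D3(BJ)/def2-SVP this step's barrier is 6.5 kcal/mol, at B3LYP-D3(BJ)/def2-TZVP 8.4 kcal/mol: a move by +1.9 kcal/mol. Over 298 steps of the class, computed alike, that change has a median of +2.4 kcal/mol; its middle eight tenths run from +1.8 kcal/mol to +3.4 kcal/mol: this step lies inside that span. Add the class's median to a barrier at B3LYP-D3(BJ)/def2-SVP: in eight of ten or more of these steps the sum lay within 1.0 kcal/mol of the barrier at B3LYP-D3(BJ)/def2-TZVP; on a next step of the class allow for as much. Tried on this step: 8.9 kcal/mol expected, 8.4 kcal/mol found at B3LYP-D3(BJ)/def2-TZVP: off by 0.5 kcal/mol, inside the allowance.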